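`C1CC1/[CH:9]=[CH:1]/[CH:8]=[CH2:7].N#C[C:6]#[CH:4]`

A cyclopropyl group sits on C9, one end of a four-carbon diene chain that runs through C1 and C8 to C7, a methylene end. In the other partner, a cyano group sits on C6 of the triple bond, and C4 bears a hydrogen. The reaction as drawn is `C1CC1/[CH:9]=[CH:1]/[CH:8]=[CH2:7].N#C[C:6]#[CH:4]>>N#C[C:6]1=[CH:4][CH2:7][CH:8]=[CH:1][C@@H:9]1C1CC1`. As drawn, from left to right, this step is a Diels-Alder reaction with an alkyne as the dienophile. C7-C4 forms as a new bond, C9-C6 forms as a new bond, and a ring of six atoms closes in the product. C8-C1 rises to a double bond. C7-C8 drops to a single bond, and C1-C9 drops to a single bond. C4-C6, drawn triple on the left, is drawn double on the right.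

From these structures the forecaster reasoned that the cyano group made the alkyne electron-poor. It thought that the cyclopropyl group raised the donor orbital of the diene. The forecaster argued that a stiff triple bond should cost some reactivity, and that the cyano group should compensate. The forecaster expected the cyclopropyl group to raise the barrier slightly at the forming C9-C6 bond. The forecaster expected more energy to be released than in an alkene addition because it judged the alkyne pi bond to be weaker. It also expected conjugation of the cyano group with the new double bond to add stabilization.

The setting, unless another is named: electronic energy, ωB97M-V/def2-TZVP//B3LYP-D3(BJ)/def2-SVP, the gas phase, with a barrier measured from the separated molecules. The climb to the saddle point comes out as an 18.2 kcal/mol barrier above the separated molecules, in electronic energy at ωB97M-V/def2-TZVP//B3LYP-D3(BJ)/def2-SVP in the gas phase. The blind forecast of 21.0 kcal/mol for the barrier in electronic energy above the separated molecules at ωB97M-V/def2-TZVP//B3LYP-D3(BJ)/def2-SVP in the gas phase came out 2.8 kcal/mol too high.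

The count can also start at the complex of the two partners. Counted from the complex of the two partners the barrier in electronic energy at B3LYP-D3(BJ)/def2-SVP in the gas phase is 2.0 kcal/mol higher than counted from the separated molecules. The depth of the complex is no sharp number here: in a double-zeta basis close partners borrow each other's basis functions, and that lowers both the complex and the transition state by a few kcal/mol against the separated molecules. The setting named at the start has its own value for this zero. From the complex, the calculation gives a 19.3 kcal/mol barrier above the complex of the two partners, in electronic energy at ωB97M-V/def2-TZVP//B3LYP-D3(BJ)/def2-SVP in the gas phase.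

Next comes the level of theory, with the structures held fixed. On the geometries optimised at B3LYP-D3(BJ)/def2-SVP, the saddle point's and those of the minima on both sides, the barrier in electronic energy above the separated molecules in the gas phase comes to 10.8 kcal/mol at B3LYP-D3(BJ)/def2-SVP, 18.1 kcal/mol at B3LYP/6-31G(d), 9.5 kcal/mol at B3LYP-D3(BJ)/6-31G(d), 14.2 kcal/mol at M06-2X/6-31G(d) and 18.2 kcal/mol at ωB97M-V/def2-TZVP. Each of these can be set against the level of the geometries. In electronic energy in the gas phase, the change from B3LYP-D3(BJ)/def2-SVP to B3LYP/6-31G(d)//B3LYP-D3(BJ)/def2-SVP raises the barrier, counted from the separated molecules, by 7.3 kcal/mol. Next, in electronic energy in the gas phase, the change from B3LYP-D3(BJ)/def2-SVP to B3LYP-D3(BJ)/6-31G(d)//B3LYP-D3(BJ)/def2-SVP lowers the barrier, counted from the separated molecules, by 1.3 kcal/mol. Then, in electronic energy in the gas phase, the change from B3LYP-D3(BJ)/def2-SVP to M06-2X/6-31G(d)//B3LYP-D3(BJ)/def2-SVP raises the barrier, counted from the separated molecules, by 3.4 kcal/mol.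

A continuum medium comes last. The barrier, counted from the separated molecules, moves by 0.4 kcal/mol on the way from the gas phase into a conductor-like polarizable continuum model of acetonitrile, at B3LYP-D3(BJ)/def2-SVP, in electronic energy: the two values count as about the same. Next, the barrier, counted from the separated molecules, moves by 0.2 kcal/mol on the way from the gas phase into a conductor-like polarizable continuum model of toluene, at B3LYP-D3(BJ)/def2-SVP, in electronic energy: the two values count as about the same. Then, the barrier, counted from the separated molecules, moves by 0.2 kcal/mol on the way from the gas phase into the SMD (solvation model based on density) continuum model of toluene, at B3LYP-D3(BJ)/def2-SVP, in electronic energy: the two values count as about the same.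

The step leads to the ring `N#CC1=CCC=C[C@@H]1C1CC1`. The path ends in a reaction energy that comes to -65.5 kcal/mol between the minima at the two ends of the path, in electronic energy at ωB97M-V/def2-TZVP//B3LYP-D3(BJ)/def2-SVP in the gas phase. The same path has a reaction energy that comes to -63.3 kcal/mol between the minima at the two ends of the path, in electronic energy at B3LYP-D3(BJ)/def2-SVP in the gas phase. The step delivers a reaction energy that comes to -66.6 kcal/mol between the separate, relaxed molecules of the two sides, in electronic energy at ωB97M-V/def2-TZVP//B3LYP-D3(BJ)/def2-SVP in the gas phase. The blind forecast of -46.0 kcal/mol for the reaction energy in electronic energy between the separate, relaxed molecules of the two sides at ωB97M-V/def2-TZVP//B3LYP-D3(BJ)/def2-SVP in the gas phase came out 20.6 kcal/mol too high.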